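`FC(F)(F)c1ccc(/[CH:3]=[CH:1]/[CH2:8][SiH3:2])cc1>>FC(F)(F)c1ccc([C@@H:3]([CH:1]=[CH2:8])[SiH3:2])cc1`

`FC(F)/[CH:3]=[CH:1]/[CH2:8][SiH3:2]>>FC(F)[C@@H:3]([CH:1]=[CH2:8])[SiH3:2]`

Taken from left to right as drawn, the one reaction is a 1,3-silyl shift of an allylsilane and so is the other.

Single change between the two: the group on C3 is 4-(trifluoromethyl)phenyl in the 4-(trifluoromethyl)phenyl member and difluoromethyl in the difluoromethyl member. On the left-hand side of each reaction stands an allylsilane: C3 and C1 share a double bond, C1 is joined to the methylene carbon C8, and C8 carries the silyl group through Si2. On the right-hand side stands its isomer: Si2 is bonded to C3, and C1 and C8 make up a terminal vinyl group. The bond changes are identical for both members. Si2-C3 forms, a bond the left-hand side does not have. Si2-C8 breaks and is gone on the right-hand side. C8-C1 rises to a double bond, and C1-C3 drops to a single bond. The varied group stands on C3 on both sides, directly on an atom whose bonds change. On the left-hand side C1 separates that carbon from C8; on the right-hand side the group shares C3 with Si2. In the difluoromethyl member the carbon bearing the two fluorines is bonded to C3. In the 4-(trifluoromethyl)phenyl member a ring carbon is the point of attachment, with the trifluoromethyl group para to it.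

Reaction energies are ranked with their signs, the more negative being the lower, and not ranked at 1.0 kcal/mol or less apart; a reaction energy is, for both members, the difference between the reactant and the product, each at its lowest located minimum, left-hand side subtracted from right-hand side; what is compared throughout is the electronic reaction energy in the gas phase; the same structures, those optimised at B3LYP-D3(BJ)/def2-SVP, are used at both levels.

At M06-2X/def2-TZVP the reaction energy of the 4-(trifluoromethyl)phenyl member is 5.1 kcal/mol and that of the difluoromethyl member 1.2 kcal/mol, so that the difluoromethyl member lies 3.9 kcal/mol lower.

Taken at ωB97M-V/def2-TZVP, the reaction energy is 4.5 kcal/mol in the 4-(trifluoromethyl)phenyl member's case and 1.6 kcal/mol in the difluoromethyl member's; the two differ by 2.9 kcal/mol, with the difluoromethyl member the lower.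

On paper, the difluoromethyl member's reaction forwards and the 4-(trifluoromethyl)phenyl member's backwards add up to an exchange, whose energy is the difluoromethyl member's reaction energy less the 4-(trifluoromethyl)phenyl member's.

As the level changes, the 4-(trifluoromethyl)phenyl member's reaction energy shifts by -0.6 kcal/mol, the difluoromethyl member's by +0.4 kcal/mol: the difference goes from -3.9 kcal/mol to -2.9 kcal/mol, a change of 1.0 kcal/mol.

In this class, where 245 pairs of 186 reactions are counted, one reaction energy shifts by 0.5 kcal/mol and a pair's difference by 0.2 kcal/mol (median sizes); in eight pairs out of ten the difference changes by 0.6 kcal/mol at most; 123 pairs can be ranked at M06-2X/def2-TZVP, and at ωB97M-V/def2-TZVP the ranking is unchanged in 99, reversed in none and lost, as too close, in 24; this pair was itself counted.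

If a further pair from the class is to be judged, the difference at M06-2X/def2-TZVP serves as the estimate at ωB97M-V/def2-TZVP, to within 0.6 kcal/mol eight times out of ten; the ranking is kept in 99 of 123 ranked pairs; single reaction energies are shifted at least twice as much, 0.5 kcal/mol against 0.2 kcal/mol in the median; the accuracy of either level is not what these counts test.

In this pair the difference changes by 1.0 kcal/mol, outside the rule's 0.6 kcal/mol; the ranking is the same both times: the difluoromethyl member lies lower at M06-2X/def2-TZVP and at ωB97M-V/def2-TZVP.

How often such an estimate holds was counted on some computed cases of the class; for further cases it may hold less often.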